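Let us put the step on the board and read it slowly: `FC(F)(F)CO[C@@]([NH2+:9]CCC)([O-:10])c1ccccc1C1C(N(C(C)(c2nc3c(s2)cccc3)C)CC=1C)=O.c1ccc[nH:4][c:1]1=[O:7]>>C(C)C[NH:9][C@@](c1ccccc1C1=C(CN(C1=O)C(c1nc2c(s1)cccc2)(C)C)C)([OH:10])OCC(F)(F)F.[OH:7][c:1]1cccc[n:4]1`. The forecaster thought of the substrate as a high-energy species, with the separated charges on N9 and O10 poorly stabilised. The step is a proton relay through 2-pyridone which converts a zwitterionic tetrahedral adduct into the neutral one.

What can we read off the drawing? In the substrate N9 carries the positive charge and O10 the negative one, and both sit on the same carbon. That carbon also bears the trifluoroethoxy group and the aryl ring. In the pyridone H4 sits on N4, and O7 is the carbonyl oxygen on C1. Two bonds form, O10-H4 and H9-O7, and two break, N9-H9 and N4-H4.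

Now we follow the forecaster's reasoning. The forecaster reasoned that O10 was the strongest base present. It reasoned that the nitrogen-hydrogen bond of the pyridone was fairly acidic because its anion was delocalised. The forecaster expected H4 to sit close to a normal hydroxyl distance at the transition state. The forecaster pictured H9 as the proton in flight between N9 and O7. It reasoned that the trifluoroethoxy group made the ammonium more acidic. The forecaster argued that a very exothermic step should have an early saddle for H9, so N9-H9 should be stretched only moderately. The forecaster reasoned that the barrier should be set by two things: both transfers would stay within short, strong contacts, and charge neutralisation would drive them.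

Now we turn to the calculation. The source of both energies and geometries is OrbMol v2 (a neural network potential). Values are gas-phase electronic energy, counted from the minimum at the start of the path, unless noted; at the reactant end the molecules form one complex. For the step as a whole we write down a -3.3 kcal/mol reaction energy, from start to end of the path, where the products stay together as one complex. The climb comes out as a 4.2 kcal/mol barrier. The blind forecast of 3.0 kcal/mol for the barrier was 1.2 kcal/mol too low. One starting conformer lies behind the barrier.

Let us take H4, the proton that leaves the pyridone. On the nitrogen side we have N4-H4 measuring 1.05 Å at the reactant end and N4-H4 measuring 1.36 Å in the transition state. On the receiving oxygen we have O10-H4 measuring 1.14 Å in the transition state. The guess of 1.08 Å for O10-H4 lay 0.06 Å too short. The finished hydroxyl group shows an O10-H4 length of 0.99 Å at the path's end.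

What do the bond orders say around the ring of the pyridone? The bond orders are Wiberg values, from GFN2-xTB. Around H4 we find O10-H4 with a bond order of 0.52 in the transition state and N4-H4 with a bond order of 0.35. At O7 the carbon side has O7-C1 with a bond order of 1.40, and the proton side has H9-O7 with a bond order of 0.16. The lengths on that proton side are H9-O7 measuring 1.55 Å in the transition structure and H9-O7 measuring 1.00 Å at the product end. H9-O7 at the saddle point, 1.55 Å, is longer than O10-H4, 1.14 Å.

One bond remains on the board, the one that breaks at the ammonium nitrogen. Its electronic picture at the saddle point is N9-H9 with a bond order of 0.73 at the transition state. Beside that we write N9-H9 measuring 1.04 Å in the path's first minimum and N9-H9 measuring 1.09 Å at the transition state. The guess of 1.25 Å for N9-H9 ended up 0.16 Å too long. The potential approximates ωB97M-V in def2-TZVPD. To match DFT on like steps, the energy of the saddle point was lowered by three tenths of a kcal/mol.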